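`CCC[CH2:6][OH:3].C[N:9]=[CH2:1]>>CCC[CH:6]=[O:3].C[NH:9][CH3:1]`

`Fc1cc(F)cc([CH2:6][OH:3])c1.C[N:9]=[CH2:1]>>Fc1cc(F)cc([CH:6]=[O:3])c1.C[NH:9][CH3:1]`

One class holds both reactions shown: taken from left to right as drawn, either one is an uncatalysed transfer of two hydrogens from an alcohol to an imine.

The single change between the two reactions is the group on C6: the propyl member has a propyl group there, the 3,5-difluorophenyl member a 3,5-difluorophenyl group. On the left-hand side of each reaction stand the primary alcohol bearing that group and one imine, common to both members, with a methyl group on N9 and a methylene end at C1. On the right-hand side stand the aldehyde bearing that group and dimethylamine. In both reactions H6-C6 breaks and O3-H3 breaks, while H6-C1 forms and H3-N9 forms. C6-O3 rises to a double bond and C1-N9 drops to a single bond. The changed group is bonded directly to C6, an atom whose bonds change: on the left-hand side C6 is the alcohol carbon, on the right-hand side the aldehyde carbon. In the propyl member the atom attached to C6 is the end carbon of the chain. In the 3,5-difluorophenyl member it is a ring carbon, and the two fluorine atoms stand further off, each two ring bonds from that carbon.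

The same structures, those optimised in the gas phase, are used in both media; the four reaction energies are electronic energies, computed at B3LYP-D3(BJ)/def2-SVP; for both members the reaction energy is taken between the separate, relaxed molecules of the two sides, right-hand side less left-hand side; two reaction energies within 1.0 kcal/mol of each other are too close to call; otherwise the more negative one is named as the lower. In the gas phase the reaction energy of the propyl member is -10.1 kcal/mol and that of the 3,5-difluorophenyl member -11.6 kcal/mol, so that the 3,5-difluorophenyl member lies 1.5 kcal/mol lower. In a conductor-like polarizable continuum model of acetonitrile, -9.7 kcal/mol is computed as the reaction energy of the propyl member, -10.4 kcal/mol as that of the 3,5-difluorophenyl member; with a difference of 0.7 kcal/mol no lower member is named. Run the 3,5-difluorophenyl member's reaction forwards and the propyl member's backwards, on paper: the energy of that exchange is the 3,5-difluorophenyl member's reaction energy less the propyl member's. Putting the conductor-like model of acetonitrile in place of the gas phase shifts the propyl member's reaction energy by +0.4 kcal/mol and the 3,5-difluorophenyl member's by +1.2 kcal/mol: the difference goes from -1.5 kcal/mol to -0.7 kcal/mol, a change of 0.8 kcal/mol. For 133 pairs from 123 reactions of the class, the median sizes are 0.6 kcal/mol for the shift of a reaction energy and 0.5 kcal/mol for the change of a difference; in eight pairs out of ten the change stays at 1.0 kcal/mol or less; a lower member can be named in the gas phase in 91 pairs: in the conductor-like model of acetonitrile the same member is lower in 89, the other in none, and the call is too close in 2; that count includes this pair. For a pair of the class that was not counted, estimate the difference in the conductor-like model of acetonitrile by the one in the gas phase; eight times out of ten the two lie within 1.0 kcal/mol; of the 91 ranked pairs the ranking survives in 89; for a single reaction energy the median shift is 0.6 kcal/mol, above the difference's 0.5 kcal/mol yet under two times that; the 1.0 kcal/mol reflects how the differences scatter, not how accurate the continuum model is. The rule, applied to this pair, misses by 0.8 kcal/mol, within the 1.0 kcal/mol allowed; in the gas phase the lower reaction energy belongs to the 3,5-difluorophenyl member; in the conductor-like model of acetonitrile the call is too close.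

How often such an estimate holds was counted on some computed cases of the class; for further cases it may hold less often.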